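Question: for the cycloaddition `CC[CH:8]=[N+:3]=[N-:4].C[C:2]([N+](=O)[O-])=[CH2:7]>>CC[C@H:8]1[N:3]=[N:4][C@:2](C)([N+](=O)[O-])[CH2:7]1`, how does the computed barrier differ among the levels applied to one set of optimised structures?

Answer. The bonds change within a ring of five reacting atoms at the saddle point: C8, N3, N4, C2 and C7. The first partner, `CC[CH:8]=[N+:3]=[N-:4]`, supplies C8, N3 and N4, a carbon carrying an ethyl group joined to two nitrogens with formal charges plus on N3 and minus on N4. The second partner, `C[C:2]([N+](=O)[O-])=[CH2:7]`, supplies C2, which carries a methyl group and a nitro group, and the methylene end C7. Two bonds form: C8-C7 is a new bond between the two carbon ends, and N4-C2 is a new bond from the terminal nitrogen to the substituted carbon. Within the partners, C8-N3 drops to a single bond and C7-C2 drops to a single bond. The product `CC[C@H:8]1[N:3]=[N:4][C@:2](C)([N+](=O)[O-])[CH2:7]1` is a five-membered heterocycle with two stereocentres, and the formal charges on the two nitrogens are gone.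

What remains open cannot be read from the drawing. How high is the saddle point above the two separate molecules? How much energy is set free on ring closure? How far does each answer depend on the level chosen for the energy?

The convention comes in before any energy: the level is B3LYP-D3(BJ)/def2-SVP in the gas phase and the energies are given in electronic energy, unless something else is named; a barrier is counted from the separated molecules. The saddle point and the minima on both sides were optimised at that level, and every other level is a single point on those geometries.

On its own structures the calculation gives a barrier in electronic energy above the separated molecules at B3LYP-D3(BJ)/def2-SVP in the gas phase that comes to 2.6 kcal/mol. The ring closure comes with a -36.0 kcal/mol reaction energy in electronic energy between the separate, relaxed molecules of the two sides at B3LYP-D3(BJ)/def2-SVP in the gas phase.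

Keeping the same functional name and changing the basis set, one finds a barrier in electronic energy above the separated molecules at B3LYP-D3(BJ)/6-31G(d)//B3LYP-D3(BJ)/def2-SVP in the gas phase that comes to 1.3 kcal/mol. As for the shift, set against B3LYP-D3(BJ)/def2-SVP, B3LYP-D3(BJ)/6-31G(d)//B3LYP-D3(BJ)/def2-SVP lowers the barrier, counted from the separated molecules, by 1.2 kcal/mol, both in electronic energy in the gas phase. The reaction side at this level is a -38.6 kcal/mol reaction energy in electronic energy between the separate, relaxed molecules of the two sides at B3LYP-D3(BJ)/6-31G(d)//B3LYP-D3(BJ)/def2-SVP in the gas phase.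

Next come the two levels named after the second functional. With the starting basis set the result is a barrier in electronic energy above the separated molecules at PBE0-D3(BJ)/def2-SVP//B3LYP-D3(BJ)/def2-SVP in the gas phase that comes to 1.8 kcal/mol. Set against B3LYP-D3(BJ)/def2-SVP, PBE0-D3(BJ)/def2-SVP//B3LYP-D3(BJ)/def2-SVP moves the barrier, counted from the separated molecules, by 0.7 kcal/mol, which counts as about the same, both in electronic energy in the gas phase. With the other basis set, on the same geometries, the result is a barrier in electronic energy above the separated molecules at PBE0-D3(BJ)/def2-TZVP//B3LYP-D3(BJ)/def2-SVP in the gas phase that comes to 3.5 kcal/mol. Set against B3LYP-D3(BJ)/def2-SVP, PBE0-D3(BJ)/def2-TZVP//B3LYP-D3(BJ)/def2-SVP moves the barrier, counted from the separated molecules, by 1.0 kcal/mol, which counts as about the same, both in electronic energy in the gas phase. The reaction energies of this pair are a -43.9 kcal/mol reaction energy in electronic energy between the separate, relaxed molecules of the two sides at PBE0-D3(BJ)/def2-SVP//B3LYP-D3(BJ)/def2-SVP in the gas phase and a -40.8 kcal/mol reaction energy in electronic energy between the separate, relaxed molecules of the two sides at PBE0-D3(BJ)/def2-TZVP//B3LYP-D3(BJ)/def2-SVP in the gas phase.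

Two levels are left. For one of them, set against B3LYP-D3(BJ)/def2-SVP, ωB97X-D/def2-SVP//B3LYP-D3(BJ)/def2-SVP raises the barrier, counted from the separated molecules, by 3.1 kcal/mol, both in electronic energy in the gas phase. Its ring closure has a -42.9 kcal/mol reaction energy in electronic energy between the separate, relaxed molecules of the two sides at ωB97X-D/def2-SVP//B3LYP-D3(BJ)/def2-SVP in the gas phase. For the other, set against B3LYP-D3(BJ)/def2-SVP, ωB97M-V/def2-TZVP//B3LYP-D3(BJ)/def2-SVP raises the barrier, counted from the separated molecules, by 3.7 kcal/mol, both in electronic energy in the gas phase. There the ring closure has a -42.1 kcal/mol reaction energy in electronic energy between the separate, relaxed molecules of the two sides at ωB97M-V/def2-TZVP//B3LYP-D3(BJ)/def2-SVP in the gas phase.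

The whole set of barriers stands side by side as the reply to the question: keeping the structures of the saddle point and of the minima on both sides as B3LYP-D3(BJ)/def2-SVP gave them, the barrier in electronic energy above the separated molecules in the gas phase is 2.6 kcal/mol at B3LYP-D3(BJ)/def2-SVP, 1.3 kcal/mol at B3LYP-D3(BJ)/6-31G(d), 1.8 kcal/mol at PBE0-D3(BJ)/def2-SVP, 3.5 kcal/mol at PBE0-D3(BJ)/def2-TZVP, 6.3 kcal/mol at ωB97M-V/def2-TZVP and 5.6 kcal/mol at ωB97X-D/def2-SVP.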